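I start from the drawing, `COc1cccc([C:3](=[O:2])[CH:8]=[C:1]=[O:5])c1.CO[C:6]#[CH:7]>>COc1cccc(-[c:3]2[o:2][c:6](OC)[cH:7][c:1](=[O:5])[cH:8]2)c1`. On the ketene side, C3 carries the methoxyphenyl ring and the carbonyl oxygen O2. C3 is joined through C8, which has one hydrogen, to the ketene carbon C1, and C1 carries O5. On the alkyne, a methoxy group sits on C6, and C7 is the end carbon with its hydrogen. As drawn, from left to right, this step is a [4+2] cycloaddition of an alpha-oxoketene with an alkyne to a 4H-pyran-4-one. Two bonds form, O2-C6 and C1-C7. The chain O2, C3, C8, C1 holds four atoms, and the alkyne brings C6 and C7.

The forecaster reasoned that C1 should be the most electrophilic site, with a cumulated carbonyl and a second carbonyl conjugated through C8. It expected the methoxy group on C6 to push electron density onto C7, which would make C7 the nucleophilic end. C6 would be the carbon able to bear positive charge. The forecaster reasoned that C7 should attack C1 and that this should build negative charge on O2 and positive charge on C6. Those two centres should then join, so C1-C7 would change first and O2-C6 would close afterward. The forecaster pictured one transition state with a zwitterion-like region behind it, and it expected two distinguishable stages along the path. The forecaster argued that reactive partners and a strongly exothermic change should keep the barrier from the complex down, and it expected a transition state resembling the reactants and lying early on the path.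

Now I follow the path from the reactant end. The level is B3LYP-D3(BJ)/def2-SVP in the gas phase and the energies are given in electronic energy, unless something else is named; a barrier is counted from the complex of the two partners. By bond order is meant the Wiberg bond order in the IAO basis. Keep an eye on O2-C6 and C1-C7: at 1% of the stretch of the path in which the bonds change the electronic energy at B3LYP-D3(BJ)/def2-SVP in the gas phase is 7.8 kcal/mol above the complex of the two partners, with O2-C6 at 2.71 Å (bond order 0.01), C1-C7 at 2.46 Å (0.10).

Where does the transition state lie? The transition state comes at 18% of the stretch of the path in which the bonds change. The climb to it comes out as a barrier in electronic energy above the complex of the two partners at B3LYP-D3(BJ)/def2-SVP in the gas phase that comes to 9.9 kcal/mol. Beside that figure stands a barrier in electronic energy above the complex of the two partners at ωB97M-V/def2-TZVP//B3LYP-D3(BJ)/def2-SVP in the gas phase that comes to 14.8 kcal/mol. The blind forecast of 12.0 kcal/mol for the barrier in electronic energy above the complex of the two partners at B3LYP-D3(BJ)/def2-SVP in the gas phase came out 2.1 kcal/mol too high. As for its place on the path, the blind forecast that the transition state would be early holds: judged by how far the bond changes have come, the transition state is early.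

Do the two new bonds change together or one after the other? The forecast that C1-C7 would change before O2-C6 along the path holds: along the path O2-C6 lags behind C1-C7. At the transition state, O2-C6 is less advanced than C1-C7. On the progress of C1-C7, C1-C7 is half changed at 31% of the stretch of the path in which the bonds change. For O2-C6, O2-C6 is half changed at 71% of that stretch.

What shape does the whole path have? The blind forecast that the path would run in two stages does not hold: the path runs in one stage.

Once more on O2-C6 and C1-C7, at 74% of the stretch of the path in which the bonds change the electronic energy at B3LYP-D3(BJ)/def2-SVP in the gas phase is 14.9 kcal/mol below the complex of the two partners, with O2-C6 at 1.91 Å (bond order 0.58), C1-C7 at 1.51 Å (0.97). The point at 74% of that stretch is not the path's end: its energy stands 52.2 kcal/mol above the minimum at the product end of the path. The calculation gives a reaction energy in electronic energy between the minima at the two ends of the path at B3LYP-D3(BJ)/def2-SVP in the gas phase that comes to -67.1 kcal/mol.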